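`FC(F)(F)[C:2]#[N+:8][S-:1].c1coc([C:4]#[N:9])n1`

Two bonds have to be made, C2-N9 and S1-C4, and none has to be broken outright: `FC(F)(F)[C:2]#[N+:8][S-:1].c1coc([C:4]#[N:9])n1>>FC(F)(F)[c:2]1[n:8][s:1][c:4](-c2ncco2)[n:9]1`. C2-N8 and N9-C4 stay in place, each drawn as a triple bond on the left and as a ring bond on the right. The step drawn here, read from left to right, is a 1,3-dipolar cycloaddition of a nitrile sulfide to a nitrile.

Trust nothing yet, and check the atoms one by one. In `FC(F)(F)[C:2]#[N+:8][S-:1]`, C2 carries the trifluoromethyl group and N8 stands between C2 and S1. Which atoms bear the formal charges? N8 is drawn with the positive one and S1 with the negative one. In `[N:9]#[C:4]c1ncco1`, C4 and N9 make up the cyano group, and C4 is the atom joined to the ring. That ring has five members, with oxygen and nitrogen among them. The product, `FC(F)(F)[c:2]1[n:8][s:1][c:4](-c2ncco2)[n:9]1`, has a new ring of five atoms. Walk round it and the labels run C2, N8, S1, C4, N9 and back to C2. The trifluoromethyl group is still on C2, the old ring is still on C4, and no atom in the product is drawn with a formal charge.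

The drawing is silent on energy and distance, and a sceptic wants both, with their terms stated. What follows is electronic energy at B3LYP-D3(BJ)/def2-SVP in the gas phase wherever nothing else is named, with each barrier counted from the complex of the two partners. Bond orders are Wiberg bond orders in the IAO basis.

Where on the path does the transition state lie? The transition state comes at 28% of the stretch of the path in which the bonds change. How far have the bond changes come by then? Judged by how far the bond changes have come at the transition state, 18% on average (under 40% early, over 60% late), the transition state is early; the per cent of the stretch says where it lies on the way, which is another measure. And how far apart do C2 and N9 stand at that point, and S1 and C4? 28% into the stretch of the path in which the bonds change, the electronic energy at B3LYP-D3(BJ)/def2-SVP in the gas phase stands at 8.1 kcal/mol above the complex of the two partners; C2-N9 is 2.19 Å long (bond order 0.22), S1-C4 is 2.65 Å long (0.22).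

How high is the climb, then, at each of two levels? The calculation gives a barrier of 8.1 kcal/mol in electronic energy above the complex of the two partners at B3LYP-D3(BJ)/def2-SVP in the gas phase. Beside it stands a barrier of 9.7 kcal/mol in electronic energy above the complex of the two partners at ωB97M-V/def2-TZVP//B3LYP-D3(BJ)/def2-SVP in the gas phase. The path has a single stage.

Then what has become of C2-N9 and S1-C4 further along? 97% into the stretch of the path in which the bonds change, the electronic energy at B3LYP-D3(BJ)/def2-SVP in the gas phase stands at 46.7 kcal/mol below the complex of the two partners; C2-N9 is 1.40 Å long (bond order 1.20), S1-C4 is 1.88 Å long (1.05). Careful: at 97% of that stretch the path is not yet at its end: the energy there lies 11.3 kcal/mol above the minimum at the product end of the path. The step has a -58.0 kcal/mol reaction energy in electronic energy between the minima at the two ends of the path at B3LYP-D3(BJ)/def2-SVP in the gas phase.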